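Here is the molecule from your question: `O=c1n(-c2c(F)cccc2F)c2nc[n:1][c:4](-[c:2]3[c:3]([F:7])ccc[cH:9]3)[c:6]2[nH:5]1`. You asked how much energy it takes to swing the fluorophenyl ring on C4 through the plane of the fused core, and the answer starts at the far end of the drawing. There a difluorophenyl ring sits on a nitrogen of the five-membered ring, which also carries a carbonyl and, on its other nitrogen, the hydrogen H5. That ring shares an edge with a six-membered ring holding two nitrogens, and stepping from the fusion carbon C6 to C4 brings you to the bond C4-C2, the moving part. No bond forms or breaks: this is a biaryl-type turn through the plane. Next to the axis, C6 belongs to a fused ring, N1 is bare, C3 bears a fluorine and C9 bears a hydrogen. Going through the plane brings C6 past C9 and N1 past C3. The source of both energies and geometries is OrbMol v2, a neural network potential.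

Before any number existed, the forecaster read the aryl ring on C4 as sitting between N1 and the fusion carbon C6, with H5 of the five-membered ring pointing roughly toward it, though the outward splay of that ring kept H5 from intruding as hard as a hydrogen on a six-membered ring would. With fluorine on only one ortho position, the forecaster judged that the two flat forms had to differ strongly: the good one set F7 beside H5 for a weak attractive contact and H9 beside the lone pair of N1. The flat form drawn here was taken as the poor one, with F7 facing the lone pair of N1 and H9 butting against H5, and the forecaster reckoned that conjugation between the rings repaid only part of that cost. The start was therefore pictured as a twisted minimum, with conjugation balanced against the ortho contacts, its angle a compromise between a flatter fluorine-to-hydrogen well and a more twisted fluorine-to-nitrogen well. The barrier was thought to come either from forcing the flat form with both bad contacts or from the almost equal loss of conjugation at the perpendicular, and either route looked moderate in cost. The distant difluorophenyl group was left aside as a bystander, roughly perpendicular to its own ring.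

Now for the calculation. Before the turn the twist of one ring against the other is about 50°, at the saddle point 0°, after the turn about 50°. On the twist at the start the forecaster gave 30°, which is about 20° too narrow. The potential mimics ωB97M-V with def2-TZVPD. The dihedral angle C6-C4-C2-C3 is 180° at the saddle. On the edge where C6 faces C9, the closest contact at the saddle point is H5···H9 at 1.78 Å. Where N1 passes C3, the nearest approach is N1···F7 at 2.60 Å. C4-C2 is 1.48 Å before the turn, 1.49 Å at the saddle and 1.48 Å after the turn. At the saddle point the angle N1-C4-C2 comes to 117°; it is 119° before the turn and 120° after the turn. The measure is gas-phase electronic energy, from the first minimum. The turn meets a 5.9 kcal/mol barrier. The path started from a single starting conformer. The end lies at 0.0 kcal/mol against the start, which counts as level. The guess for the barrier, 4.5 kcal/mol, ended up 1.4 kcal/mol too low. Only this passage was computed, not the one that brings C6 past C3.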